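Notes for later, starting from what sits at the reacting atoms. In the alkyne `COc1ccccc1C[C:5]#[CH:7]`, C5 carries a methylene group and C7 carries a hydrogen; the methylene group links C5 to a benzene ring, and the ring carbon next door to that link carries a methoxy group. Nitrous oxide `[N-:1]=[N+:3]=[O:6]` has nothing beyond its three atoms: O6 at one end, N3 in the middle and N1 at the other end, with a formal minus on N1 and a formal plus on N3. The product is `COc1ccccc1C[c:5]1[o:6][n:3][n:1][cH:7]1`, a neutral molecule with a five-membered ring.

The step drawn here, read from left to right, is a 1,3-dipolar cycloaddition of nitrous oxide to an alkyne.

Two bonds form: O6-C5, from the oxygen end to the carbon with the methylene group, and N1-C7, from the terminal nitrogen to the carbon with the hydrogen. O6-N3 drops to a single bond. C5-C7, a triple bond in the alkyne, is a ring bond in the product.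

Nothing was optimised in a solvent model: the gas-phase geometries are kept, and the energy in such a model is computed on them as they are; each barrier stands above the separated molecules; one level serves throughout, B3LYP-D3(BJ)/def2-SVP, and the energies are electronic. This step's barrier is 23.7 kcal/mol in a conductor-like polarizable continuum model of acetonitrile and 22.6 kcal/mol in the SMD (solvation model based on density) continuum model of acetonitrile, a shift of -1.1 kcal/mol with the change of model. Across the 99 steps counted in this class, a median shift of -1.1 kcal/mol is found, and a span of -1.2 kcal/mol to -0.7 kcal/mol for eight of ten; this step, itself counted, lies within that span. Should a further step of the class come up, the barrier in the SMD model of acetonitrile is estimated as the one in the conductor-like model of acetonitrile less 1.1 kcal/mol, in most cases within 0.4 kcal/mol, the span's greatest distance from the median; the margin speaks of the shift alone and leaves open whether either model is right. For the step at hand, 23.7 kcal/mol less 1.1 kcal/mol gives 22.6 kcal/mol, the very value computed in the SMD model of acetonitrile, to the tenth; had nothing been taken off, 1.1 kcal/mol would lie between the two.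

How often such an estimate holds was counted on some computed cases of the class; for further cases it may hold less often.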